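Let us start with what the drawing shows. One partner is `[CH:3]#[N+:1][NH-:9]`, three heavy atoms in a row: C3 carries one hydrogen, N1 in the middle carries the formal positive charge, and N9 at the other end carries one hydrogen and the formal negative charge. The other partner is `CCOC(=O)[C:5]#[CH:4]`, an alkyne. Its end C4 has only a hydrogen on it, while C5 bears the ethyl ester group. The product is `CCOC(=O)[c:5]1[nH:9][n:1][cH:3][cH:4]1`, a ring of five atoms in which the ester group still sits on C5 and C5 is now bonded to the nitrogen that carries the hydrogen.

We read the bond changes off the two sides. C3-C4 forms, and N9-C5 forms. These two new bonds close the ring, so the reacting atoms C3, N1, N9, C5 and C4 make a ring of five atoms at the transition state. The triple bond C4-C5 is drawn as a ring bond in the product, and so is the triple bond C3-N1.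

We write our questions on the board. Does the path have an intermediate or does it run through in one go? Where on the path does the transition state lie? How high is it? How do the two new bonds stand at chosen points along the way?

We need two conventions to begin. In all that comes, by bond order is meant the Wiberg bond order in the IAO basis. For the energies, what follows is electronic energy at B3LYP-D3(BJ)/def2-SVP in the gas phase wherever nothing else is named, with each barrier counted from the complex of the two partners.

On the shape of the path, the path runs in one stage. That leaves a single saddle point to locate, and in the calculation the transition state comes at 21% of the stretch of the path in which the bonds change. As a verdict on its position, judged by how far the bond changes have come, the transition state is early.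

Now the height. The computed path has a 9.9 kcal/mol barrier in electronic energy above the complex of the two partners at B3LYP-D3(BJ)/def2-SVP in the gas phase. A single-point check on the same geometries yields a 10.6 kcal/mol barrier in electronic energy above the complex of the two partners at ωB97M-V/def2-TZVP//B3LYP-D3(BJ)/def2-SVP in the gas phase.

We walk along the path from the reactant end. At each stop we look at the two gaps that have to close, the carbon-carbon one at the hydrogen-bearing end of the alkyne and the nitrogen-carbon one at the ester-bearing end, and we note the energy beside them. For our first stop, at 26% of the stretch of the path in which the bonds change the electronic energy at B3LYP-D3(BJ)/def2-SVP in the gas phase is 9.4 kcal/mol above the complex of the two partners, with C3-C4 at 2.18 Å (bond order 0.35), N9-C5 at 2.45 Å (0.21).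

How does each new bond pace itself along the stretch? For the carbon-carbon contact, C3-C4 reaches half of its change at 44% of the stretch of the path in which the bonds change. For the nitrogen-carbon contact, N9-C5 reaches half of its change at 59% of that stretch.

Our next stop lies toward the product end. There we ask the same things again: how long are the two contacts, what bond orders do they carry, and where does the energy stand relative to the complex? The optimised path tells us that at 76% of the stretch of the path in which the bonds change the electronic energy at B3LYP-D3(BJ)/def2-SVP in the gas phase is 50.7 kcal/mol below the complex of the two partners, with C3-C4 at 1.50 Å (bond order 1.11), N9-C5 at 1.83 Å (0.86).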